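`CCCC[C:2](c1ccc2c(c1)sc(=O)n2CCN(C)C)=[O:4].[RuH:6]<-1<-2<-3<-4<-56(<-[NH2:1]CC[N]6S(=O)(=O)c6ccc(C)cc6)<-[cH]6[cH]5[cH]1[cH]4[cH]2[cH]36`

Next to Ru6 we find the hydride H6 and the amine nitrogen N1, which carries the proton H1. We put the whole step on the board, a ruthenium hydride complex meeting a ketone: `CCCC[C:2](c1ccc2c(c1)sc(=O)n2CCN(C)C)=[O:4].[RuH:6]<-1<-2<-3<-4<-56(<-[NH2:1]CC[N]6S(=O)(=O)c6ccc(C)cc6)<-[cH]6[cH]5[cH]1[cH]4[cH]2[cH]36>>CCCC[C@@H:2](c1ccc2c(c1)sc(=O)n2CCN(C)C)[OH:4].[Ru:6]<-1<-2<-3<-4<-56(<-[cH]7[cH]5[cH]1[cH]4[cH]3[cH]72)[NH:1]CC[N]6S(c1ccc(cc1)C)(=O)=O`. At the start Ru6 bears benzene and a tosylated ethylenediamine. Now we turn to the partner. C2 carries O4, a butyl chain and a fused benzothiazolone ring system, and the ring nitrogen bears a dimethylaminoethyl group. That ring system also holds a carbonyl of its own, beside the sulfur, and it carries no label in the drawing. The step is a transfer of two hydrogens, one from ruthenium and one from nitrogen, to a carbonyl group. As drawn, C2-H6 and O4-H1 form while Ru6-H6 and N1-H1 break. The source of energies and structures is a neural network potential, OrbMol v2. In the final form C2 is a stereocentre carrying the butyl chain, the ring system, O4 and the former H6, and we have a secondary alcohol. The metal keeps its benzene and its chelate, and N1 has given up H1.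

The drawing leaves us with questions. Do the partners stay together at both ends? How do they lie against each other at the saddle point? Do H6 and H1 travel in step, or does one run ahead? Does anything sit between the start and the alcohol? And what does the climb cost?

We take the ends first. At the start and at the end the two molecules lie together as one complex. No bond lengths are given for the start and the end, as too few were checked. Now we go to the saddle point and read its shape. In the arrangement computed, the aromatic ring on C2 faces the ring ligand of Ru6. The hydride still bridges metal and carbon at the transition state, nearer to carbon, while the proton is on the move. We follow H6 first: Ru6-H6 reads 1.98 Å at the top of the barrier, and C2-H6 is 1.26 Å at the top of the barrier. Then we follow H1: N1-H1 is 1.12 Å at the top of the barrier, and at the top of the barrier O4-H1 stands at 1.42 Å. At the top of the barrier O4-C2 measures 1.31 Å, and Ru6-N1 is 2.10 Å at the top of the barrier. The angle Ru6-H6-C2 is 141° at the top of the barrier, and the angle N1-H1-O4 is 167° at the top of the barrier.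

Now we come to the energies. OrbMol v2 was fitted to ωB97M-V/def2-TZVPD; a small network taught at this level on like steps corrected its electronic energies. Zero-point energy is missing from the electronic energies, and a hydrogen moves in this step. The measure is gas-phase electronic energy, from the starting minimum. Reading upward from there, we find a climb of 21.8 kcal/mol to the saddle point. The barrier counts from one conformer and arrangement of the partners, and a lower one is not ruled out. The end lies 6.8 kcal/mol above the start, which leaves 15.0 kcal/mol for the reverse step. The path runs through to the alcohol, and it is less sure that no ion pair, with the hydride alone moved, lies on the way behind a saddle point of its own. We stop the board here, at this one step. Only this one step of the cycle was computed.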